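What sits on the atoms that are about to react? Start with `Fc1ccc([C:6]#[N+:2][S-:5])cc1`. C6 carries a phenyl ring with a fluorine para to the point of attachment, and it has no hydrogen. From C6 a triple bond runs to N2, which bears a formal plus charge, and N2 is bonded to S5, a terminal sulfur with a formal minus charge. Now take `CS[CH:3]=[CH2:8]`. C3 carries one hydrogen and a methylthio group, whose sulfur stands directly on the carbon of the double bond. C8, the other end of that double bond, is a methylene end. Written as one step, the reaction is `Fc1ccc([C:6]#[N+:2][S-:5])cc1.CS[CH:3]=[CH2:8]>>CS[C@H:3]1[S:5][N:2]=[C:6](c2ccc(F)cc2)[CH2:8]1`. As drawn, from left to right, this step is a 1,3-dipolar cycloaddition of a nitrile sulfide to an alkene.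

Which end of the alkene meets which end of the nitrile sulfide? Read the labels: C6 pairs with C8, and S5 pairs with C3. So the methylene end goes to the carbon that bears the aryl ring, and the carbon that bears the methylthio group goes to the terminal sulfur. Two bonds form, C6-C8 and S5-C3. What happens to the multiple bonds? C6-N2 drops to a double bond from the triple bond drawn, and C8-C3 drops to a single bond. The fluorine and the sulfur of the methylthio group keep their bonds as drawn. The product is a neutral five-membered ring of C3, S5, N2, C6 and C8. In it, C8 is a ring methylene, C6 keeps the aryl ring, and C3 bears the methylthio group, one hydrogen and S5, as a stereocentre drawn with one configuration.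

On geometries from B3LYP-D3(BJ)/def2-SVP throughout: electronic energies in the gas phase, with barriers from the complex of the two partners. Counted from the separated molecules this step's barrier at B3LYP-D3(BJ)/def2-SVP is 1.4 kcal/mol: the two first bind to a complex 10.4 kcal/mol below them, and it is from that complex that the climb to the saddle point starts; so the barriers here count from it. The depth of the complex is no sharp number here: in a double-zeta basis close partners borrow each other's basis functions, and that lowers both the complex and the transition state by a few kcal/mol against the separated molecules. At B3LYP-D3(BJ)/def2-SVP this step's barrier is 11.8 kcal/mol, at ωB97M-V/def2-TZVP 15.5 kcal/mol: a move by +3.7 kcal/mol. Among the 667 steps of its class computed alike the median move is +2.8 kcal/mol; between +1.7 kcal/mol and +4.0 kcal/mol lie eight of ten: this step lies inside that span. Add the class's median to a barrier at B3LYP-D3(BJ)/def2-SVP: in eight of ten or more of these steps the sum lay within 1.2 kcal/mol of the barrier at ωB97M-V/def2-TZVP; on a next step of the class allow for as much. On this step itself 11.8 kcal/mol with the median added gives 14.6 kcal/mol, 0.9 kcal/mol from the 15.5 kcal/mol at ωB97M-V/def2-TZVP: within that allowance; without the median added the miss is 3.7 kcal/mol; this step is itself among the 667 steps counted.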